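What does the water do in this step: `c1cccc2c1cc(n2C)C(n1c2c(cc(C#N)cc2)[c:2]([nH:4]1)=[O:1])=O.[OH2:9]>>[OH:1][c:2]1[n:4]n(C(c2cc3ccccc3n2C)=O)c2ccc(C#N)cc12.[OH2:9]`?

Begin with the groups on the reacting atoms. On the left, N4 carries H4 and is bonded to C2 and to the ring nitrogen that bears the acyl group, whose carbonyl links on to the indole ring with its methyl group. C2 carries O1 as a carbonyl oxygen and is bonded to a carbon of the benzene ring, and that ring also bears the cyano group. The water molecule, with O9 at its centre, holds H9. On the right, O1 carries the former H9, O9 carries the former H4, and N4 has lost its hydrogen.

In kind, the step is a proton shift from a nitrogen to the oxygen of the carbonyl group beside it, with water carrying the proton.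

Read off the drawing, O1-H9 and H4-O9 form, while N4-H4 and H9-O9 break. O9 gives away one hydrogen and receives another. What does the transition state look like around these two hydrogens? Of the two new bonds, which is the shorter there? O1-H9 at the transition state, 1.35 Å, is longer than H4-O9, 1.18 Å. The two bonds that break stand at an N4-H4 distance of 1.32 Å at the saddle and an H9-O9 distance of 1.12 Å at the transition state. Beside these stand an N4-H4 distance of 1.02 Å at the path's reactant end and an H9-O9 distance of 0.98 Å at the reactant end of the path. For the two new bonds, the counterparts are an O1-H9 distance of 0.98 Å at the end of the path and an H4-O9 distance of 0.97 Å at the end of the path.

Lengths give one view of these bonds, and for a second view, GFN2-xTB supplied the Wiberg bond orders. The forming pair shows O1-H9 with a bond order of 0.28 at the transition state and H4-O9 with a bond order of 0.49. The breaking pair shows N4-H4 with a bond order of 0.37 and H9-O9 with a bond order of 0.56. And what of the two bonds at C2, between the atoms that lose and gain a hydrogen? The same structure has N4-C2 with a bond order of 1.37 and C2-O1 with a bond order of 1.39.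

That leaves two questions: how large is the barrier, and where does the step end? For the energies, note that the measure is gas-phase electronic energy, from the two partners' complex. OrbMol v2 (a neural network potential) gave both energies and geometries. The potential imitates ωB97M-V with def2-TZVPD. The electronic energies were corrected by a small network trained on like steps at the potential's target DFT level. The calculation puts the step at a barrier of 15.2 kcal/mol. The step comes with a reaction energy of -3.4 kcal/mol, from one end of the path to the other, where the products stay together as one complex. Just one starting arrangement and conformer of the partners was followed. Zero-point energy is left out of the electronic energies, while a hydrogen moves in this step.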